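In the reaction `C[C@H]1[C@H](S(C)(=O)=O)[C@:3]2(C)[N:7]=[CH:4][C@H:1]1[N:6]=[N:5]2>>C[C@H]1[C@H](S(C)(=O)=O)[C:3](C)=[N:7][CH:4]=[CH:1]1.[N:6]#[N:5]`, C3 carries a methyl group and is bonded to N7, and the ring carbon next to it bears the methylsulfonyl group. C1 carries a hydrogen and is bonded to C4, and the ring carbon next to it bears a methyl group. The nitrogen pair N5 and N6 bridges C3 and C1.

Two bonds break, C3-N5 and N6-C1, and the bridge leaves as dinitrogen, with N5-N6 becoming its triple bond. In the ring left behind, C3-N7 rises to a double bond, C1-C4 rises to a double bond, and C4-N7 drops to a single bond. The step drawn here, read from left to right, is a retro-Diels-Alder loss of dinitrogen from the bicyclic adduct of an azine and an alkene.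

From these structures one would expect the two bridge bonds to stretch through a single transition state, on a path of one stage. The forecaster reasoned that C3 should carry partial radical or cationic character better than C1, through its methyl group and through delocalisation onto N7 and C4, though it was mistaken about N7: an azaallyl unit carries such character on its ends, not on its middle atom. The forecaster expected C3-N5 to go first and N6-C1 to lag behind. The forecaster thought that the loss of dinitrogen and the new conjugated system should pull the barrier down, but that breaking two carbon-nitrogen sigma bonds should still cost energy. The forecaster judged that a step so strongly exothermic should not have a late transition state; it concluded that the transition state would be central.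

Now the path itself. Unless something else is named, an energy here is an electronic energy at B3LYP-D3(BJ)/def2-SVP in the gas phase, and a barrier is counted from the minimum at the reactant end of the path. Bond orders are Wiberg bond orders in the IAO basis and charges are IAO charges.

Where does the transition state lie? The transition state lies at 25% of the stretch of the path in which the bonds change. Look at C3-N5 and N6-C1 there: at 25% of the stretch of the path in which the bonds change the electronic energy at B3LYP-D3(BJ)/def2-SVP in the gas phase is 6.1 kcal/mol above the minimum at the reactant end of the path, with C3-N5 at 1.84 Å (bond order 0.55), N6-C1 at 1.79 Å (0.60). C3-N5 and N6-C1 are about equally far along at the transition state. The blind forecast that the transition state would be central does not hold: judged by how far the bond changes have come at the transition state, 37% on average (under 40% early, over 60% late), the transition state is early; the per cent of the stretch says where it lies on the way, which is another measure.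

How high is the barrier? The calculation gives a barrier in electronic energy above the minimum at the reactant end of the path at ωB97M-V/def2-TZVP//B3LYP-D3(BJ)/def2-SVP in the gas phase that comes to 9.6 kcal/mol. Beside it stands a barrier in electronic energy above the minimum at the reactant end of the path at B3LYP-D3(BJ)/def2-SVP in the gas phase that comes to 6.1 kcal/mol. The blind forecast of 32.0 kcal/mol for the barrier in electronic energy above the minimum at the reactant end of the path at B3LYP-D3(BJ)/def2-SVP in the gas phase lies 25.9 kcal/mol over the calculated value.

Do C3-N5 and N6-C1 change one after the other, or as a pair? The blind forecast that C3-N5 would change before N6-C1 along the path does not hold: along the path C3-N5 and N6-C1 change together. For the first of these bonds, C3-N5 reaches half of its change at 32% of the stretch of the path in which the bonds change. For the second, N6-C1 reaches half of its change at 34% of that stretch.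

On the shape of the path, the blind forecast that the path would run in one stage holds: the path has a single stage.

Then look again at C3-N5 and N6-C1: at 98% of the stretch of the path in which the bonds change the electronic energy at B3LYP-D3(BJ)/def2-SVP in the gas phase is 23.1 kcal/mol below the minimum at the reactant end of the path, with C3-N5 at 2.46 Å (bond order 0.05), N6-C1 at 2.56 Å (0.05).

At 98% of that stretch the path is not yet at its end: the energy there lies 14.1 kcal/mol above the minimum at the product end of the path. The step has a reaction energy in electronic energy between the minima at the two ends of the path at B3LYP-D3(BJ)/def2-SVP in the gas phase that comes to -37.2 kcal/mol.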